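In `COC(OC)/[N:6]=[CH:4]/[O:9][C:1](C)=O>>COC(OC)[N:6]([CH:4]=[O:9])[C:1](C)=O`, an acetyl group sits on O9 through its carbonyl carbon C1, and a dimethoxymethyl group sits on N6.

The step drawn here, read from left to right, is a Mumm rearrangement.

What is the molecule on the left? `COC(/[N:6]=[CH:4]/[O:9][C:1](C)=O)OC` is an uncharged open chain. At its centre stands the carbon-nitrogen double bond between N6 and C4, and C4 bears one hydrogen. O9 is the single atom that links C4 to C1.

What is the molecule on the right? `COC(OC)[N:6]([CH:4]=[O:9])[C:1](C)=O` is also an uncharged open chain, built from the same atoms. Its centre is N6, which is bonded to three carbons: C4, C1 and the central carbon of the dimethoxymethyl group. C4 and O9 make up a formyl group here, and the nitrogen carries this group and the acetyl group side by side.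

Which bonds are new and which are gone? N6-C1 forms, and O9-C1 breaks. C4-N6 drops to a single bond, and C4-O9 rises to a double bond.

What becomes of O9 in the step? On the left it has two carbon neighbours, C4 and C1. On the right it is a carbonyl oxygen, bonded to C4 alone.

For both reaction energies the reactant side's energy is taken off the product side's: a difference between the reactant and the product, each at its lowest located minimum; in this class one molecule becomes another; geometries, harmonic frequencies and energies are all computed at B3LYP-D3(BJ)/def2-SVP in the gas phase. For this step the calculation gives a reaction energy of -18.0 kcal/mol in electronic energy and of -17.3 kcal/mol with zero-point energy: its correction is +0.7 kcal/mol. Zero-point energy is what vibrations hold even at absolute zero; the number of molecules stays the same, so no free motion is traded for vibration: the correction comes from vibrations that have grown stiffer or softer. Across all classes, over 14,077 computed steps in which one molecule becomes another (none larger than 26 non-hydrogen atoms), the median correction is 0.0 kcal/mol, four in five from -0.9 kcal/mol to +1.8 kcal/mol; so a step of no known class is estimated by its electronic reaction energy unchanged, with 1.8 kcal/mol as the margin. In this one class 147 steps are counted: median correction +0.9 kcal/mol, four fifths of them between +0.4 kcal/mol and +1.1 kcal/mol; the step told here stands inside that range. On a further step of the class the estimate of the reaction energy with zero-point energy is its electronic reaction energy plus 0.9 kcal/mol, give or take 0.5 kcal/mol, that range's farthest reach from its median; what the margin covers is the correction's spread, not the error of a reaction energy. Here the rule by the count of molecules leaves -18.0 kcal/mol as it stands, and the calculation gives -17.3 kcal/mol: a gap of 0.7 kcal/mol, inside that rule's margin of 1.8 kcal/mol. With the class known, -18.0 kcal/mol plus 0.9 kcal/mol comes to -17.1 kcal/mol, which leaves 0.2 kcal/mol to the computed -17.3 kcal/mol, inside the class's margin of 0.5 kcal/mol; of the two the class's rule lands nearer.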